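Student: How close can somebody come to the barrier and the transition state of this fragmentation from the drawn structures alone?

Let us begin with what the forecaster could see, and what not. It had the reactant `C[CH2:9][C@@H:8](N)[CH:7]=O`, the two products `C/[CH:9]=[CH:8]\N` and `O=[CH2:7]`, the bonds that change, and the method that was going to be used. It had no energy, no length and no bond order of any kind.

The drawing itself says this. C9 carries the hydrogen H9 and a methyl group. C8 carries the amino group and is joined both to C9 and to the aldehyde carbon C7. H9 moves over to C7: C9-H9 breaks and C7-H9 forms. In the same step C8-C7 breaks, and C7 departs with its oxygen as the small product. C8-C9 rises to a double bond, which gives the other product. The reacting atoms H9, C9, C8 and C7 form a ring of four atoms at the transition state.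

From here the forecaster reasoned toward a barrier. It reasoned that a hydrogen crossing between two carbons in so small a ring could not bond well to both at once, and that the orbital overlap would be poor. The amino group on C8 was thought to help somewhat by giving its lone pair to the developing double bond. The forecaster thought that the carbonyl group would let C7 accept the hydrogen reasonably well. Even so, it expected that none of these groups could take away the basic cost of such a transfer coupled to the cleavage of a carbon-carbon bond, so the barrier should lie above what ordinary pericyclic reactions need.

On the look of the transition state, the forecaster judged that the bonds traded on the two sides would roughly balance, so the saddle point should lie near the middle of the path. It expected the hydrogen to be shared about equally between C9 and C7, with both partial bonds stretched. The old bond to C9 was expected to be slightly the longer of the two, because the nitrogen was thought to push C8-C9 toward double-bond character already.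

Now to the calculation, geometry first. The hydrogen starts from C9-H9 measuring 1.10 Å at the reactant end of the path. At the saddle point the optimised structure has C7-H9 measuring 1.26 Å at the transition state. For this new bond, the forecast of 1.42 Å for C7-H9 was 0.16 Å too long. The bond that H9 leaves appears as C9-H9 measuring 1.66 Å. The forecast of 1.48 Å for C9-H9 was 0.18 Å too short. The carbon-carbon bond to the aldehyde carbon shows C8-C7 measuring 1.52 Å at the reactant end of the path and C8-C7 measuring 1.75 Å at the transition state.

How far has each bond come by then? A convention is needed here: bond orders are Wiberg bond orders in the IAO basis and charges are IAO charges. For the two bonds to hydrogen, C7-H9 stands at 67% of its change in bond order at the transition state, and C9-H9 stands at 76% of its change in bond order. For the carbon-carbon bond, C8-C7 stands at 36% of its change in bond order. Over all of them, on average the three forming and breaking bonds stand at 60% of their change in bond order. Concerning the place of the saddle point on the path: the blind forecast that the transition state would be central holds: the transition state is central.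

The height remains, and it needs its own convention: the level is B3LYP-D3(BJ)/def2-SVP in the gas phase and the energies are given in electronic energy, unless something else is named; a barrier is counted from the minimum at the reactant end of the path. The climb to the four-atom ring comes out as a barrier of 74.1 kcal/mol in electronic energy above the minimum at the reactant end of the path at B3LYP-D3(BJ)/def2-SVP in the gas phase. As to that height, the blind forecast of 74.0 kcal/mol for the barrier in electronic energy above the minimum at the reactant end of the path at B3LYP-D3(BJ)/def2-SVP in the gas phase was 0.1 kcal/mol too low, which counts as a hit.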